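Question: for the rearrangement `C[CH:4](/[N:5]=[C:6]1/[NH:9][C:2]1(C)C)[CH3:1]>>[H]/[N:9]=[C:6](\[N:5]=[CH:4]\C)[C:2](C)(C)[CH3:1]`, what would a reader of the bare structures forecast for the saddle point and its height, and what does the calculation give?

On seeing the structures, the forecaster thought of a three-membered ring that opens while a methyl group changes its place. The forecaster reasoned that a saturated methyl group has only its sigma framework to offer for bridging two carbon atoms. It reasoned that the migrating carbon would have to be bonded weakly to both termini at once, and that this should be costly. The forecaster expected the product to lie below the reactant, since the small ring would be opened. It reasoned that the barrier should nevertheless be governed by the cost of the bridging methyl group and by the partial giving up of the ring bond. The forecaster pictured the methyl carbon roughly equidistant from its two partners, and it expected the forming bond to be a little longer than the breaking one. It expected the ring bond to be mostly broken at the transition state, so that the ring carbon could accept the incoming group. The forecaster judged the ring opening to be far advanced and the methyl transfer to be only partly done, so it guessed a central transition state.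

Now the structures as drawn. The reactant `C[CH:4]([CH3:1])/[N:5]=[C:6]1/[NH:9][C:2]1(C)C` holds a three-membered ring made of C2, C6 and N9, and C6 carries an exocyclic double bond to N5. N5 is bonded to C4, the carbon of the isopropyl group, and C1 is one of the methyl groups on C4. In the product `[H]/[N:9]=[C:6](\[N:5]=[CH:4]\C)[C:2](C)(C)[CH3:1]` the ring is gone. C2-C1 forms, C4-C1 breaks and C2-N9 breaks. C4-N5 rises to a double bond, C6-N5 drops to a single bond, and N9-C6 rises to a double bond. The reacting atoms C1, C4, N5, C6, N9 and C2 form a ring of six atoms at the saddle point.

For the geometry of that ring the calculation gives 2.14 Å for C2-C1 and 1.86 Å for C4-C1 and 2.32 Å for C2-N9 at the transition state. A word on terms: by bond order is meant the Wiberg bond order in the IAO basis, by charge the IAO charge, at B3LYP-D3(BJ)/def2-SVP on the data set's geometries. On the ring bond and the methyl group's old bond: the bond order of C2-N9 at the transition state, 0.16, is smaller than that of C4-C1, 0.62. On how far each of the three has come: C2-N9 stands at 86% of its change in bond order at the transition state, while C2-C1 stands at 40% of its change in bond order and C4-C1 stands at 38% of its change in bond order. For the three as a group, on average the three forming and breaking bonds stand at 54% of their change in bond order. In the chain of carbon and nitrogen atoms the calculation finds C4-N5 with a bond order of 1.26, C6-N5 with a bond order of 1.38 and N9-C6 with a bond order of 1.61.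

The question of height comes next, and for it a convention is needed: energies are given in electronic energy at B3LYP-D3/TZVP in the gas phase, unless something else is named, and a barrier is counted from the reactant as the data set optimised it on its own. The saddle point and the energies, at B3LYP-D3/TZVP, come from the RGD1 data set, which assigned the saddle point to this reaction with a trained classifier and reports no path followed from it at a DFT level; ours, on the data set's geometries, are the bond orders and charges, at B3LYP-D3(BJ)/def2-SVP. The calculation gives a 63.0 kcal/mol barrier in electronic energy at B3LYP-D3/TZVP in the gas phase (above the reactant as the data set optimised it on its own). Between the two sides it gives a -25.7 kcal/mol reaction energy in electronic energy at B3LYP-D3/TZVP in the gas phase (between the molecules of the two sides, each as the data set optimised it on its own). For the back reaction it gives a reverse barrier in electronic energy at B3LYP-D3/TZVP in the gas phase (above the product as the data set optimised it on its own) that comes to 88.7 kcal/mol.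

The verdicts, item by item. On the height: the blind forecast of 46.0 kcal/mol for the barrier in electronic energy at B3LYP-D3/TZVP in the gas phase (above the reactant as the data set optimised it on its own) lies 17.0 kcal/mol under the calculated value. On the forming bond: the blind forecast of 2.20 Å for C2-C1 at the transition state is 0.06 Å longer than the calculated value and counts as a hit. On the breaking bond to the methyl group: the forecast of 2.10 Å for C4-C1 is 0.24 Å longer than the calculated value. On the position of the saddle point: the blind forecast that the transition state would be central holds: the transition state is central.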